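The bonds to settle in `C[C:5](=O)[C:6](=O)[C:1]1=[CH:3]C1>>C[C:5](=O)[CH:3]1C[C:1]1=[C:6]=O`: C5-C3 forms and C6-C5 breaks. No other bond appears or vanishes. C6-C1 rises to a double bond. C1-C3 drops to a single bond. I read the rest off the drawing. The acetyl group leaves C6 and ends up on C3. C6 keeps its oxygen. A three-membered ring of C1, C3 and the methylene carbon stands on both sides of the arrow.

Now the saddle point. There the reacting atoms C5, C6, C1 and C3 form a ring of four atoms. I take that saddle point and the minima on both sides from an optimisation at B3LYP-D3(BJ)/def2-SVP. Every other level I use is a single point on those geometries. I commit to that frame and keep it.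

Three things are open. What does each other level do to the barrier? How high is the barrier at each level? What is the reaction energy at each level?

I fix the convention before any number: the level is B3LYP-D3(BJ)/def2-SVP in the gas phase and the energies are given in electronic energy, unless something else is named; a barrier is counted from the minimum at the reactant end of the path.

I start with the shifts. The dispersion term comes up for its own entry: at B3LYP-D3(BJ)/def2-SVP, in electronic energy, the D3(BJ) dispersion term lowers the barrier, counted from the minimum at the reactant end of the path, by 1.6 kcal/mol. I move to the next entry on my list: set against B3LYP-D3(BJ)/def2-SVP, M06-2X/def2-TZVP//B3LYP-D3(BJ)/def2-SVP raises the barrier, counted from the minimum at the reactant end of the path, by 2.7 kcal/mol, both in electronic energy in the gas phase. One entry remains: set against B3LYP-D3(BJ)/def2-SVP, ωB97M-V/def2-TZVP//B3LYP-D3(BJ)/def2-SVP raises the barrier, counted from the minimum at the reactant end of the path, by 3.7 kcal/mol, both in electronic energy in the gas phase.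

That settles the shifts. Now I write the barriers down in the same order.

Keeping the structures of the saddle point and of the minima on both sides as B3LYP-D3(BJ)/def2-SVP gave them, the barrier in electronic energy above the minimum at the reactant end of the path in the gas phase is 58.8 kcal/mol at B3LYP-D3(BJ)/def2-SVP, 60.4 kcal/mol at B3LYP/def2-SVP, 61.5 kcal/mol at M06-2X/def2-TZVP and 62.5 kcal/mol at ωB97M-V/def2-TZVP.

Now the two ends of the step. The product holds the new bond C5-C3, and the reactant holds C6-C5. I take the reaction energy entry by entry, in the same order again. I begin with a reaction energy in electronic energy between the minima at the two ends of the path at B3LYP-D3(BJ)/def2-SVP in the gas phase that comes to -18.4 kcal/mol. The next entry is a reaction energy in electronic energy between the minima at the two ends of the path at B3LYP/def2-SVP//B3LYP-D3(BJ)/def2-SVP in the gas phase that comes to -17.9 kcal/mol. Then I note a reaction energy in electronic energy between the minima at the two ends of the path at M06-2X/def2-TZVP//B3LYP-D3(BJ)/def2-SVP in the gas phase that comes to -19.2 kcal/mol. I finish with a reaction energy in electronic energy between the minima at the two ends of the path at ωB97M-V/def2-TZVP//B3LYP-D3(BJ)/def2-SVP in the gas phase that comes to -18.2 kcal/mol.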